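A: How high is the barrier to swinging the aryl ring in these two molecules?

B: OrbMol v2 (a neural network potential) produced the energies and coordinates. Before any energy, look at the drawings. Here is `c1(ccccc1)-n1[n:10][c:7]([c:9](/[CH:3]=C/C(c2ccc(cc2OC)OC)=O)c1)-[c:8]1[c:2](cc(c[cH:6]1)Cl)[Cl:4]`, case A: a pyrazole with a phenyl ring on nitrogen, a dichlorophenyl ring on C7, and on C9 an alkene chain that runs to a ketone and a dimethoxyphenyl ring.

A: And here is `[c:17]1(-[c:12]2[c:16](n3c(cccc3)[n:19]2)[C:15]2[CH2:13]CC(N(N=2)c2c(cccc2Cl)Cl)=O)[cH:14]ccc([c:11]1Cl)Cl`, case B: an imidazole ring fused to a pyridine ring, a dichlorophenyl ring on C12, and on C16 a pyridazinone ring that carries a second dichlorophenyl ring on nitrogen.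

B: In each the step is a rotation around the bond that joins two aromatic rings, by way of the flat form. Both axes join a nitrogen heterocycle to a chlorinated benzene ring, and the neighbours follow one pattern.

A: Of the four atoms beside the axis of case A, N10 is bare, C9 bears an alkene or imine carbon, C6 bears a hydrogen and C2 bears a chlorine. Around C12-C17 of case B, C11 bears a chlorine, C14 bears a hydrogen, C16 bears an alkene or imine carbon and N19 is bare.

B: The differences lie further out. The second chlorine of case A sits opposite C8, whereas the second chlorine of case B sits beside C11. The imidazole ring of case B also carries the fused pyridine ring, and its group on C16 is a ring, where case A has an open chain.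

A: Take case A through the turn. Going through the plane brings C9 of case A past C6 and N10 past C2. The angle between the two ring planes of case A moves from about 55° through 10° at the top to about 70°. At the top the dihedral angle C9-C7-C8-C2 of case A comes to 169°.

B: H3 sits on C3, which is bonded to C9, and H6 sits on C6. At the top, where C9 of case A meets C6, H3···H6 is down to 1.94 Å. Cl4 sits on C2. At the top, where N10 of case A meets C2, N10···Cl4 is down to 2.88 Å.

A: What does the axis bond itself do?

B: C7-C8 of case A reads 1.48 Å at the top, against 1.47 Å at the outset and 1.48 Å at the finish. The angle C7-C8-C6 of case A is 119° at the outset, 119° at the top and 120° at the finish. A turn about C3-C9 of case A comes with the motion.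

A: Barriers start from the starting form, in gas-phase electronic energy.

B: The calculation returns a barrier of 5.8 kcal/mol for case A.

A: Each barrier comes from one starting conformer only.

B: End minus start of case A comes to 0.5 kcal/mol, and the two count as level.

A: The potential mimics ωB97M-V with def2-TZVPD.

B: Now case B. At the top C16 of case B faces C14 and N19 faces C11. The angle between the two ring planes of case B moves from about 55° through 11° at the top to about 65°. H13 sits on the ring carbon bonded to C15, and H14 sits on C14. Where C16 of case B passes C14, H13···H14 closes to 2.25 Å at the top. C15-C16 of case B turns as well on the way.

A: The calculation here returns a barrier of 12.2 kcal/mol for case B.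

B: One transition state was computed in each molecule, and more may exist.

A: The step of case B ends 1.6 kcal/mol above its start.

B: Case A passes over a barrier 6.4 kcal/mol lower than that of case B.

A: Yet the chains, the fused ring and the chlorines all part ways between the drawings.

B: These are different molecules, so a gap in barrier need not come from the axis alone.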